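In `CO[C@@:1]12[CH:2]=[CH:11][C@@H:4]([O:5][C:3]1=O)[C:10](OC)=[C:6]2C>>CO[c:1]1[cH:2][cH:11][cH:4][c:10](OC)[c:6]1C.O=[C:3]=[O:5]`, C1-C3 and C4-O5 are the two bonds that break, and no bond forms between atoms that were apart. The reactant is a single molecule that holds a six-membered carbon ring with two carbon-carbon double bonds. C1, C2, C11, C4, C10 and C6 run round that ring in this order, and the double bonds join C2 to C11 and C6 to C10. A lactone link of two atoms runs across the ring from C1 to C4: C3, which carries the carbonyl oxygen, is bonded to C1, and O5 is bonded to C4. Besides this link, C1 carries a methoxy group and C4 a hydrogen. On the neighbouring atoms, C6 bears a methyl group, C10 a second methoxy group, and C2 and C11 a hydrogen each. The new ring in the larger product is a benzene ring, in which the methoxy group is the one substituent on C1 and the hydrogen the one substituent on C4. The second product is carbon dioxide, made up of C3, O5 and the carbonyl oxygen, and O5-C3 rises to a double bond.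

The numbers of 47 reactions of our own computing, each, as drawn, a retro-Diels-Alder loss of carbon dioxide from the bicyclic adduct of a 2-pyrone and an alkyne, stand together on a card (a summary in numbers, counted over reactions of one class) of this reaction's class; they all start from the adduct of 2-pyrone, or a 2-pyrone with one group at position 3, 4, 5 or 6, and a disubstituted alkyne; in all they have 11 to 15 non-hydrogen atoms. The level is ωB97M-V/def2-TZVP//B3LYP-D3(BJ)/def2-SVP in the gas phase, the energies are electronic, and a barrier counts from the minimum at the reactant end of the path. The card's barriers have a median of 19.2 kcal/mol; eight of ten lie between 16.9 kcal/mol and 21.3 kcal/mol. Estimating each member by the median of all the others gives a mean absolute error of 1.9 kcal/mol, and 68% of the members come out within two kcal/mol. Left out in its turn, this reaction is given 19.3 kcal/mol. This reaction's barrier from the calculation itself is 17.2 kcal/mol. The range of eight in ten of the card's barriers has this one inside it. By 2.1 kcal/mol the estimate is too high: a miss about as large as the card's mean error, 1.9 kcal/mol. At the saddle point, C1-C3 spans 1.67 Å to 1.81 Å over the card's middle eight tenths, is estimated at 1.73 Å and calculated at 1.76 Å; C4-O5 spans 1.88 Å to 1.96 Å over the card's middle eight tenths, is estimated at 1.93 Å and calculated at 1.86 Å.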